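`C/[CH:3]=[CH:5]\Cl.N#Cc1ccc([C:9](=[O:10])[O:1][OH:2])cc1`

C3 carries a methyl group and C5 a chlorine, and the double bond joins these two carbons. In the second partner a ring bears a cyano group and, at the opposite position, C9, which holds O10 by a double bond and O1 by a single bond; O1 is bonded to O2, and O2 carries H2. The step as drawn is `C/[CH:3]=[CH:5]\Cl.N#Cc1ccc([C:9](=[O:10])[O:1][OH:2])cc1>>C[C@H:3]1[C@@H:5](Cl)[O:2]1.N#Cc1ccc([C:9]([OH:10])=[O:1])cc1`. As drawn, from left to right, this step is an epoxidation of an alkene by a peracid (the Prilezhaev reaction). C3-O2, C5-O2 and H2-O10 form, while O2-H2 and O2-O1 break. Throughout, by bond order is meant the Wiberg bond order in the IAO basis, by charge the IAO charge.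

From the structures the forecaster reasoned that the chlorine on C5 would make the alkene a poorer nucleophile. The methyl group should enrich the double bond only mildly. The forecaster thought that the cyano group would make O2 more electrophilic and would weaken the peroxide bond, which would partly offset the chlorine. It judged that the barrier should lie a little above that of a plain alkyl alkene.

The forecaster pictured H2 still on O2 at the transition state, and it reasoned that H2 would reach O10 only after O2-O1 had broken. C3-O2 should therefore change before H2-O10. The forecaster argued that the transition state should sit in the middle of the path, because the new carbon-oxygen bonds would still be long and the peroxide bond would be only partly broken. The forecaster concluded that the path would run in two stages, oxygen transfer first and proton migration second.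

The path comes next, from the reactant end onward. Here energies are given in electronic energy at B3LYP-D3(BJ)/def2-SVP in the gas phase and a barrier is counted from the complex of the two partners, unless something else is named.

Where does the transition state lie? The transition state is reached at 37% of the stretch of the path in which the bonds change. O2 is the atom to look at there, with its bonds to C3, C5, H2 and O1. At 37% of the stretch of the path in which the bonds change, the electronic energy at B3LYP-D3(BJ)/def2-SVP in the gas phase is 18.2 kcal/mol above the complex of the two partners, with C3-O2 at 1.96 Å (bond order 0.35), C5-O2 at 2.21 Å (0.25), H2-O10 at 1.64 Å (0.15), O2-H2 at 1.01 Å (0.71), O2-O1 at 1.84 Å (0.50). As for its place on the path, the blind forecast that the transition state would be central does not hold: judged by how far the bond changes have come at the transition state, 27% on average (under 40% early, over 60% late), the transition state is early; the per cent of the stretch says where it lies on the way, which is another measure.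

How high is the barrier? Here the calculation finds a 27.5 kcal/mol barrier at ωB97M-V/def2-TZVP//B3LYP-D3(BJ)/def2-SVP in the gas phase, in electronic energy, above the complex of the two partners. Beside it stands an 18.2 kcal/mol barrier at B3LYP-D3(BJ)/def2-SVP in the gas phase, in electronic energy, above the complex of the two partners. The blind forecast of 17.0 kcal/mol for the barrier in electronic energy above the complex of the two partners at B3LYP-D3(BJ)/def2-SVP in the gas phase proved 1.2 kcal/mol too low, which counts as a hit.

Do the bonds change together or one after the other? The blind forecast that the path would run in two stages does not hold: along the path the bonds change in one stage. For C3-O2 and H2-O10, the forecast that C3-O2 would change before H2-O10 along the path holds: along the path C3-O2 changes before H2-O10. At O2, along the path C3-O2 changes before C5-O2. For H2, along the path H2-O10 and O2-H2 change together, and H2-O10 reaches half of its change at 82% of the stretch of the path in which the bonds change. Turning to O2-O1, at the transition state, O2-O1 is further along than O2-H2.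

H2 is the atom to look at next, now with its bond to O10. At 100% of the stretch of the path in which the bonds change, the electronic energy at B3LYP-D3(BJ)/def2-SVP in the gas phase is 30.3 kcal/mol below the complex of the two partners, with C3-O2 at 1.44 Å (bond order 0.91), C5-O2 at 1.67 Å (0.81), H2-O10 at 1.00 Å (0.70), O2-H2 at 1.62 Å (0.15), O2-O1 at 2.35 Å (0.02).

The path goes on beyond the point at 100% of that stretch: the energy there is still 26.5 kcal/mol above the minimum at the product end of the path. The calculation gives a -56.8 kcal/mol reaction energy at B3LYP-D3(BJ)/def2-SVP in the gas phase, in electronic energy, between the minima at the two ends of the path.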